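Start with the two molecules as drawn. The furan `N#C[c:3]1[cH:7][cH:9]o[cH:6]1` is a five-membered ring with a cyano group on C3, and C3 is joined to C6 and C7. C6 and C9 are the two carbons next to the ring oxygen. The partner `C=C[CH:1]=[O:8]` is an aldehyde whose carbonyl carbon C1 bears a vinyl group and is doubly bonded to O8. In the product `C=C[C@@H:1]1[O:8][C@H:6]2O[C@@H:9]1[CH:7]=[C:3]2C#N` the aldehyde has added across the furan through its carbonyl group. C9-C1 forms and C6-O8 forms. C9-C7 drops to a single bond, C3-C6 drops to a single bond, C1-O8 drops to a single bond, and C7-C3 rises to a double bond that still bears the cyano group. C6 now bears two oxygens, the old ring oxygen and O8. At the transition state the reacting atoms form a ring of six, in the endo arrangement.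

How hard should this be? The forecaster reasoned that the furan would have to give up the special stability of its ring. It thought that trading a strong carbonyl double bond for a carbon-oxygen single bond should bring scant gain. The forecaster argued that the cyano group would pull electron density out of the furan, and it judged that to be the wrong direction for a diene meeting an electrophilic carbonyl. The vinyl group was expected to help only slightly. A hard climb was therefore expected, and the forecaster concluded that the product should end up just below the starting materials.

Before any energy, the convention: energies are given in electronic energy at ωB97M-V/def2-TZVP//B3LYP-D3(BJ)/def2-SVP in the gas phase, unless something else is named, and a barrier is counted from the separated molecules. For this saddle point the calculation gives a barrier in electronic energy above the separated molecules at ωB97M-V/def2-TZVP//B3LYP-D3(BJ)/def2-SVP in the gas phase that comes to 28.0 kcal/mol. On the height of the climb, the blind forecast of 33.0 kcal/mol for the barrier in electronic energy above the separated molecules at ωB97M-V/def2-TZVP//B3LYP-D3(BJ)/def2-SVP in the gas phase lies 5.0 kcal/mol over the calculated value. The product side is described by a 4.5 kcal/mol reaction energy in electronic energy between the separate, relaxed molecules of the two sides at ωB97M-V/def2-TZVP//B3LYP-D3(BJ)/def2-SVP in the gas phase. The blind forecast of -3.0 kcal/mol for the reaction energy in electronic energy between the separate, relaxed molecules of the two sides at ωB97M-V/def2-TZVP//B3LYP-D3(BJ)/def2-SVP in the gas phase lies 7.5 kcal/mol under the calculated value.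

The same saddle point can be quoted from another starting point. The two partners form a complex on their way in, and counting from it yields a barrier in electronic energy above the complex of the two partners at ωB97M-V/def2-TZVP//B3LYP-D3(BJ)/def2-SVP in the gas phase that comes to 32.6 kcal/mol.

Next, other levels on the same geometries: with the saddle point and the minima on both sides kept as optimised at B3LYP-D3(BJ)/def2-SVP, the barrier in electronic energy above the separated molecules in the gas phase comes to 26.5 kcal/mol at B3LYP-D3(BJ)/def2-SVP, 31.5 kcal/mol at B3LYP/6-31G(d), 27.0 kcal/mol at M06-2X/6-311+G(d,p) and 28.0 kcal/mol at ωB97M-V/def2-TZVP. Against the geometry's own level, set against B3LYP-D3(BJ)/def2-SVP, B3LYP/6-31G(d)//B3LYP-D3(BJ)/def2-SVP raises the barrier, counted from the separated molecules, by 5.0 kcal/mol, both in electronic energy in the gas phase. For the other functional, set against B3LYP-D3(BJ)/def2-SVP, M06-2X/6-311+G(d,p)//B3LYP-D3(BJ)/def2-SVP moves the barrier, counted from the separated molecules, by 0.5 kcal/mol, which counts as about the same, both in electronic energy in the gas phase.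

Last come the solvent models. For acetonitrile, going from the gas phase to a conductor-like polarizable continuum model of acetonitrile at B3LYP-D3(BJ)/def2-SVP, in electronic energy, raises the barrier, counted from the separated molecules, by 1.5 kcal/mol, while going from the gas phase to the SMD (solvation model based on density) continuum model of acetonitrile at B3LYP-D3(BJ)/def2-SVP, in electronic energy, moves the barrier, counted from the separated molecules, by 0.5 kcal/mol, which counts as about the same. For toluene, going from the gas phase to a conductor-like polarizable continuum model of toluene at B3LYP-D3(BJ)/def2-SVP, in electronic energy, moves the barrier, counted from the separated molecules, by 0.8 kcal/mol, which counts as about the same, and going from the gas phase to the SMD (solvation model based on density) continuum model of toluene at B3LYP-D3(BJ)/def2-SVP, in electronic energy, moves the barrier, counted from the separated molecules, by 0.6 kcal/mol, which counts as about the same.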